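The bonds to be made and broken in `c1coc([C:4]([O:6][CH2:3][CH:7]=[CH2:9])=[CH2:5])c1>>c1coc([C:4](=[O:6])[CH2:5][CH2:9][CH:7]=[CH2:3])c1` are two: C5-C9 forms and O6-C3 breaks. Take the reactant, `[CH2:9]=[CH:7][CH2:3][O:6][C:4](=[CH2:5])c1ccco1`, and start at its oxygen. O6 joins two arms. On one side stands C4, which carries the furan ring and is double-bonded to the methylene end C5. On the other side stands the allyl arm, running from C3 through C7 to the methylene end C9. Read from end to end, the atoms C5, C4, O6, C3, C7 and C9 make an open chain of six. The new bond joins the two ends of that chain, and the bond that breaks is the middle one, so the product has no new ring.

Four other bonds change in the same step. C4-O6 rises to a double bond and C5-C4 drops to a single bond, and the carbon that bore the vinyl ether oxygen becomes the ketone carbon of `[CH2:3]=[CH:7][CH2:9][CH2:5][C:4](=[O:6])c1ccco1`, still attached to the furan ring. C3-C7 rises to a double bond and C7-C9 drops to a single bond. The allyl arm therefore ends up inverted: C9, its former terminal carbon, is now bonded to C5, while C3, once bonded to oxygen, is now the terminal methylene of the alkene. The furan ring, five atoms as drawn, has none of its bonds among those that change. At the transition state the reacting atoms form a ring of six atoms in a boat shape. How high is the barrier to this exchange of bonds?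

Energies are electronic, at B3LYP-D3(BJ)/def2-SVP; the barrier is counted from the minimum at the reactant end of the path; each number in a solvent rests on single points at the gas-phase geometries and is set against the gas phase; 0.5 kcal/mol or less counts as about the same. The calculation finds for this step a barrier of 27.4 kcal/mol in the gas phase. For acetonitrile, the conductor-like model lowers the barrier by 1.2 kcal/mol; SMD lowers it by 1.2 kcal/mol. For toluene, the conductor-like model lowers the barrier by 0.7 kcal/mol; SMD lowers it by 0.8 kcal/mol. In the conductor-like model the barrier comes out about the same in acetonitrile and in toluene: 0.5 kcal/mol apart. By charge is meant the IAO charge. The labelled atoms are the six of the chain as drawn, C5, C4, O6, C3, C7 and C9, and at them C5-C9 forms, O6-C3 breaks, and C4-O6, C3-C7, C5-C4 and C7-C9 change their bond order. Signs aside, the labelled atoms bear 0.15 e more charge at the transition state than at the reactant end of the path. In every 100 steps computed alike whose labelled atoms bear over 0.10 e more charge, signs aside, at the transition state, acetonitrile in the conductor-like model lowers the barrier in 64, raises it in 16 and leaves it about the same in 20: this step belongs to the 64 with the lower barrier; in SMD acetonitrile lowers this step's barrier.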